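`Fc1cc(F)cc(-c2cc[n:3]cc2)c1.[CH2:4]1[O:7][O:1]1`

The nitrogen N3 of the pyridine carries no substituent, and the aryl group with its two fluorine atoms stands on the ring carbon opposite N3. In the other molecule, O7 sits in a three-membered ring with O1 and C4, and C4 is a bare methylene carbon. The reaction as drawn is `Fc1cc(F)cc(-c2cc[n:3]cc2)c1.[CH2:4]1[O:7][O:1]1>>Fc1cc(F)cc(-c2cc[n+:3]([O-:7])cc2)c1.[CH2:4]=[O:1]`.

The step drawn here, read from left to right, is an oxidation of a pyridine at nitrogen to its N-oxide by a dioxirane.

N3-O7 forms, while O7-O1 and O7-C4 break, so O7 leaves the ring for the nitrogen and O1 stays on C4 as a carbonyl oxygen.

From these structures one would expect N3 to attack O7 along the line of the weak peroxide bond, with O1 as the leaving partner. The forecaster reasoned that O7-O1 would change before O7-C4. It reasoned that C4 would need to release O7 only once O1 had begun to form the carbonyl double bond. The forecaster judged that the driving force would be large, so the transition state should come early. The forecaster argued that the parent dioxirane should be an aggressive oxidant, and that the two fluorine atoms should raise the barrier by a small amount. It expected a low barrier above the complex of the two partners. The forecaster pictured two stages on a path with one saddle point, since O7-C4 should break only after O7-O1.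

Now to the calculation. The atom to watch along the path is O7, with its bonds to N3, O1 and C4. Unless something else is named, barriers are counted from the complex of the two partners and given in electronic energy, in the gas phase, at B3LYP-D3(BJ)/def2-SVP. Bond orders are Wiberg bond orders in the IAO basis and charges are IAO charges. In the calculation, the point at 2% of the stretch of the path in which the bonds change has an electronic energy at B3LYP-D3(BJ)/def2-SVP in the gas phase of 8.7 kcal/mol above the complex of the two partners, with 2.21 Å for N3-O7 (bond order 0.09), 1.56 Å for O7-O1 (0.87), 1.37 Å for O7-C4 (0.97).

Where does the transition state lie? The transition state lies at 45% of the stretch of the path in which the bonds change. The blind forecast that the transition state would be early holds: at the transition state the three forming and breaking bonds stand, on average, at 37% of their change in bond order; under 40% counts as early and over 60% as late, so it is early; the per cent of the stretch measures something else, the place on the way.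

How high is the climb to it? The calculation gives a barrier of 25.8 kcal/mol in electronic energy above the complex of the two partners at ωB97M-V/def2-TZVP//B3LYP-D3(BJ)/def2-SVP in the gas phase. Beside it stands a barrier of 17.1 kcal/mol in electronic energy above the complex of the two partners at B3LYP-D3(BJ)/def2-SVP in the gas phase. On the height of the climb, the blind forecast of 13.0 kcal/mol for the barrier in electronic energy above the complex of the two partners at B3LYP-D3(BJ)/def2-SVP in the gas phase proved 4.1 kcal/mol too low.

Do O7-O1 and O7-C4 change together or one after the other? The blind forecast that O7-O1 would change before O7-C4 along the path holds: along the path O7-C4 lags behind O7-O1. O7-O1 has made half of its change by 40% of the stretch of the path in which the bonds change, N3-O7 has made half of its change by 51% of that stretch, and O7-C4 has made half of its change by 68% of that stretch.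

How many stages does the path have? The blind forecast that the path would run in two stages does not hold: the path runs in one stage.

The bonds to look at now are N3-O7 and O7-C4. Next, the point at 96% of the stretch of the path in which the bonds change has an electronic energy at B3LYP-D3(BJ)/def2-SVP in the gas phase of 22.2 kcal/mol below the complex of the two partners, with 1.27 Å for N3-O7 (bond order 1.23), 2.46 Å for O7-O1 (0.06), 1.97 Å for O7-C4 (0.20).

At 96% of that stretch the path is not yet at its end: the energy there lies 14.9 kcal/mol above the minimum at the product end of the path. The step has a -37.1 kcal/mol reaction energy in electronic energy between the minima at the two ends of the path at B3LYP-D3(BJ)/def2-SVP in the gas phase. B3LYP-D3(BJ)/def2-SVP puts this step's reaction energy too low: on the same geometries ωB97M-V/def2-TZVP gives -29.8 kcal/mol.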